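In `CCOC(=O)/[CH:5]=[CH:6]/[O:1][CH2:8][C:7]#[CH:9]>>CCOC(=O)[C@H:5]([CH:9]=[C:7]=[CH2:8])[CH:6]=[O:1]`, C5-C9 forms and O1-C8 breaks. The step drawn here, read from left to right, is a propargyl Claisen-type [3,3]-sigmatropic rearrangement to an allene.

The reactant is an open chain with an ethyl ester at one end. C5 and C6 share a carbon-carbon double bond, and each of them carries one hydrogen. The ester carbon stands on C5 and O1 stands on C6, drawn trans across that double bond. O1 is an ether oxygen, and its other bond goes to C8, a methylene carbon. C8 is joined to C7, and C7 shares a triple bond with C9, a terminal alkyne carbon with one hydrogen. The six reacting atoms, in chain sequence, are C5, C6, O1, C8, C7 and C9, with C5 and C9 at the two ends and O1-C8 as the middle bond.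

C5-C9 forms between the ends of that chain, and O1-C8 breaks at its middle. The other four bonds of the chain change order as drawn: C6-O1 rises to a double bond, C8-C7 rises to a double bond, C5-C6 drops to a single bond, and C7-C9 drops to a double bond. The ethyl ester takes part in none of these changes. At the saddle point the reacting atoms form a ring of six atoms, and the ester carbonyl group is s-cis to the reacting C5-C6 double bond.

New in the product are an aldehyde, with O1 as the oxygen on C6, and an allene made of C9, C7 and C8, with C8 a methylene end. C5 now bears a hydrogen, the ester carbon, the aldehyde carbon C6 and the allene carbon C9, which makes it a stereocentre, drawn as one configuration.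

B3LYP-D3(BJ)/def2-SVP, gas phase, for energies, geometries and harmonic frequencies alike; in this class one molecule passes through the saddle point, and both barriers count from the reactant at its lowest located minimum. Vibrations keep half a quantum each even at absolute zero: the zero-point energy; its change on the way to the saddle point goes into the barrier. This reaction's barrier: 30.2 kcal/mol in electronic energy, 27.9 kcal/mol with zero-point energy; the correction is -2.3 kcal/mol. In the 177 reactions counted for this class the median correction is -1.8 kcal/mol, four in five from -2.0 kcal/mol to -1.1 kcal/mol. What to try on a further reaction of the class: take off 1.8 kcal/mol, allow a margin of 0.7 kcal/mol; at least four cases in five stayed inside that. Here: 28.4 kcal/mol with the median correction, 27.9 kcal/mol by the calculation: 0.5 kcal/mol apart, inside the margin.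

How often such an estimate holds was counted on some computed cases of the class; for further cases it may hold less often.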